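What happens in the step `c1csc([C:1]#[CH:2])c1.C[S:9][OH:8]>>C[S@:9]([C:1](c1cccs1)=[CH2:2])=[O:8]`: which bonds change, how far have they come at the transition state, and how high is the barrier?

The frontier orbitals open the answer, and for them partner A is `[CH:2]#[C:1]c1cccs1`, which bears C1 and C2, and partner B is `C[S:9][OH:8]`, which bears H8, O8 and S9. Partner A has the HOMO of partner A at -6.3 eV at B3LYP-D3(BJ)/def2-SVP and the LUMO of partner A at -1.3 eV at B3LYP-D3(BJ)/def2-SVP. Partner B has the HOMO of partner B at -6.1 eV at B3LYP-D3(BJ)/def2-SVP and the LUMO of partner B at -0.1 eV at B3LYP-D3(BJ)/def2-SVP. Which partner gives electrons to the other? Across the two possible pairings of an occupied with an empty orbital, the gap from the HOMO of partner B to the LUMO of partner A at B3LYP-D3(BJ)/def2-SVP, 4.8 eV, is smaller than the gap from the HOMO of partner A to the LUMO of partner B at B3LYP-D3(BJ)/def2-SVP, 6.2 eV. By bond order is meant the Wiberg bond order in the IAO basis, by charge the IAO charge, at B3LYP-D3(BJ)/def2-SVP. In the calculation, partner B has given up 0.18 e of charge at the transition state, and partner A has taken up 0.18 e of charge at the transition state.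

As drawn, from left to right, this step is a syn addition of a sulfenic acid to an alkyne over five centres, giving the vinyl sulfoxide. The drawing fixes what has to change. C1, which carries the thiophene ring, gains a new bond to S9, and C2 gains a new bond to the former H8, the hydrogen that O8 gives up. So two bonds form, O8-H8 breaks, C2-C1 goes from a triple to a double bond, and S9-O8 goes from a single to a double bond. The methyl group and O8 both stay on S9, and C2 keeps its own hydrogen. What remains open: how long are these bonds at the saddle point, and does the path pass through an intermediate?

The optimised saddle point shows C2-H8 at 1.47 Å and C1-S9 at 2.39 Å and O8-H8 at 1.14 Å at the transition state. The new bonds end up as C2-H8 at 1.09 Å at the product end of the path and C1-S9 at 1.85 Å, and the breaking bond starts as O8-H8 at 0.97 Å at the reactant end of the path. The bond order of C2-H8 at the transition state, 0.34, and that of C1-S9, 0.36, are about the same. The breaking bond stands at O8-H8 with a bond order of 0.54 at the transition state, and the former triple bond at C2-C1 with a bond order of 2.28.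

How far has each bond come? C2-H8 has covered 36% of the way to its product bond order, C1-S9 has covered 43% of the way to its product bond order, and O8-H8 has covered 36% of the way to its product bond order. O8-H8 and C2-H8 are about equally far along at the transition state, and along the path O8-H8 and C2-H8 change together. The three forming and breaking bonds have made 38% of their change in bond order on average at the transition state, and the transition state is early. The path runs in one stage, with a synchronicity of 0.94 at the transition state.

Now the energies: what follows is electronic energy at B3LYP-D3(BJ)/def2-TZVP on geometries from B3LYP-D3(BJ)/def2-SVP in the gas phase, with each barrier counted from the separated molecules, wherever nothing else is named. What does it cost to bend each partner into shape? The electronic distortion energy of partner B at B3LYP-D3(BJ)/def2-SVP in the gas phase, 16.7 kcal/mol, is smaller than that of partner A, 18.6 kcal/mol. Against this cost stands an electronic interaction energy of -29.5 kcal/mol between the two distorted partners at the transition state at B3LYP-D3(BJ)/def2-SVP in the gas phase. How high is the barrier? The calculation gives a barrier of 7.6 kcal/mol above the separated molecules, in electronic energy at B3LYP-D3(BJ)/def2-TZVP//B3LYP-D3(BJ)/def2-SVP in the gas phase. Where does the step end? It ends with a reaction energy that comes to -33.4 kcal/mol between the separate, relaxed molecules of the two sides, in electronic energy at B3LYP-D3(BJ)/def2-TZVP//B3LYP-D3(BJ)/def2-SVP in the gas phase.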